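The reactant `C[C:6](=[O:3])[NH:5][CH2:2]O` is an acetamide whose nitrogen N5 carries a hydroxymethyl group. N5 sits between two carbons: the carbonyl carbon C6, which bears a methyl group and the oxygen O3, and the methylene carbon C2, which bears a hydroxyl group and two hydrogens, one of them H2. Two rearrangements of this skeleton are told, and in each the reacting atoms make a ring of four at the saddle point.

Channel 2 is written `C[C:6](=O)[NH:5][CH2:2]O>>[H]/[N:5]=[CH:2]\O.C[CH:6]=O`. Here C2-H2 breaks, C6-H2 forms and N5-C6 breaks, and the drawn structures show that C2-N5 rises to a double bond. The product side holds two molecules, `[H]/[N:5]=[CH:2]\O` and `C[CH:6]=O`. The ring consists of C2, H2, C6 and N5.

Channel 1 is written `C[C:6](=[O:3])[NH:5][CH2:2]O>>[H]/[N:5]=[C:6](\C)[O:3][CH2:2]O`. Here C2-O3 forms and C2-N5 breaks. The hydroxymethyl carbon is bonded to nitrogen in the reactant and to oxygen in the single product `[H]/[N:5]=[C:6](\C)[O:3][CH2:2]O`. The ring consists of C2, N5, C6 and O3.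

From the structures alone, the forecaster reasoned that a saturated carbon shared between two heteroatoms would have to serve both with one directional orbital. It reasoned that the amide would have to give up its stabilisation before the carbon had found its place on oxygen. The forecaster thought that the hydroxyl group would not help the shifting carbon (probably a mistake, since a lone pair on the hydroxyl oxygen can stabilise positive charge on that carbon), and that the product of this shift would offer the saddle point no support. For the other channel, the forecaster argued that a hydrogen should bridge two carbons more comfortably than a carbon could bridge two heteroatoms. It reasoned that the hydroxyl group would make this hydrogen hydridic and would push it toward the carbonyl carbon. The forecaster expected that the hydrogen transfer would have the lower barrier of the two, by a clear gap.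

For the electronic picture at the two saddle points, charges are IAO charges and bond orders are Wiberg bond orders in the IAO basis, at B3LYP-D3(BJ)/def2-SVP on the data set's geometries. In channel 2, C2-H2 stands at 69% of its change in bond order at the transition state of channel 2, and C6-H2 stands at 57% of its change in bond order. For the bond to nitrogen, N5-C6 stands at 44% of its change in bond order. On the two breaking bonds: at the transition state of channel 2, C2-H2 is further along than N5-C6. The hydrogen in the ring is the next atom to ask about. The calculation gives a charge of 0.00 e on H2 at the transition state of channel 2, flanked by a charge of 0.24 e on C2 and a charge of 0.35 e on C6. The fourth ring atom shows a charge of -0.46 e on N5.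

In channel 1, C2-N5 stands at 75% of its change in bond order at the transition state of channel 1, and C2-O3 stands at 34% of its change in bond order. On these two bonds: at the transition state of channel 1, C2-O3 is less advanced than C2-N5. The calculation gives a charge of 0.13 e on C2 at the transition state of channel 1, between a charge of -0.56 e on N5 and a charge of -0.55 e on O3. On the position of the saddle points: the transition state is central in both channels.

Now the energies: what follows is electronic energy at B3LYP-D3/TZVP in the gas phase wherever nothing else is named, with each barrier counted from the reactant as the data set optimised it on its own. The energies are the RGD1 data set's own, at B3LYP-D3/TZVP; the set assigned each saddle point to its reaction with a trained classifier and reports no path followed from any of them at a DFT level; bond orders and charges are ours, at B3LYP-D3(BJ)/def2-SVP on the data set's geometries. On which barrier lies below the other: the blind forecast that channel 2 would have the lower barrier does not hold: the barrier in electronic energy at B3LYP-D3/TZVP in the gas phase (above the reactant as the data set optimised it on its own) on channel 1, 61.5 kcal/mol, is lower than that on channel 2, 82.9 kcal/mol. On the size of the gap: the blind forecast of 12.0 kcal/mol for the gap by which channel 2 would lie below the other, both barriers taken in electronic energy at B3LYP-D3/TZVP in the gas phase (above the reactant as the data set optimised it on its own), came out 33.4 kcal/mol too large. The calculation finds that the barrier in electronic energy at B3LYP-D3/TZVP in the gas phase (above the reactant as the data set optimised it on its own) of channel 2 lies 21.4 kcal/mol above that of channel 1. No winner is named among these channels: the data set holds further channels from this reactant that are not told here. On the two product sides, the calculation finds that the reaction energy in electronic energy at B3LYP-D3/TZVP in the gas phase (between the molecules of the two sides, each as the data set optimised it on its own) on channel 2, 30.4 kcal/mol, is higher than that on channel 1, 14.4 kcal/mol.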